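`[CH:8]#[N+:2][NH-:9].C[C:3](C)=[CH:7]C1OCCO1`

Bonds to make: C8-C7 and N9-C3, both new, in `[CH:8]#[N+:2][NH-:9].C[C:3](C)=[CH:7]C1OCCO1>>C[C:3]1(C)[NH:9][N:2]=[CH:8][C@H:7]1C1OCCO1`. As drawn, from left to right, this step is a 1,3-dipolar cycloaddition of a nitrile imine to an alkene.

No two atoms that are joined on the left come apart on the right. C7-C3 is drawn double on the left and drops to a single bond on the right. C8-N2 is drawn triple on the left and double on the right.

Reading the left partner atom by atom: C8 carries one hydrogen, N2 carries the formal plus charge and no hydrogen, and N9 carries one hydrogen and the formal minus charge. In the alkene, C3 carries two methyl groups. C7 carries one hydrogen and a saturated five-membered ring with two oxygen atoms, attached through the ring carbon between those oxygens. That oxygen ring carries no labels, and none of its bonds stands among the ones to follow here.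

So C8 ends up bonded to the hydrogen-bearing alkene carbon C7, and N9 to the dimethyl carbon C3. On the right both formal charges are gone. C3, N9, N2, C8 and C7 make up a new five-membered ring beside the oxygen ring, and C7 is drawn as a defined stereocentre. C8 and N9 each keep their hydrogen, and N2 ends up double-bonded to C8 and single-bonded to N9.

Now the path itself, and the conventions for these notes. Unless the sentence names something else, read every energy as electronic energy at B3LYP-D3(BJ)/def2-SVP in the gas phase and every barrier as measured from the complex of the two partners. By bond order is meant the Wiberg bond order in the IAO basis, by charge the IAO charge.

The atoms to watch are C8, C7, N9 and C3. The point at 26% of the stretch of the path in which the bonds change has an electronic energy at B3LYP-D3(BJ)/def2-SVP in the gas phase of 13.4 kcal/mol above the complex of the two partners, with 2.34 Å for C8-C7 (bond order 0.21), 2.51 Å for N9-C3 (0.16).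

Where does the transition state lie? The transition state is reached at 29% of the stretch of the path in which the bonds change.

How high is it? The calculation gives a barrier that comes to 13.5 kcal/mol in electronic energy above the complex of the two partners at B3LYP-D3(BJ)/def2-SVP in the gas phase. Beside it stands a barrier that comes to 14.3 kcal/mol in electronic energy above the complex of the two partners at ωB97M-V/def2-TZVP//B3LYP-D3(BJ)/def2-SVP in the gas phase.

How far have the bond changes come at that saddle point? Judged by how far the bond changes have come at the transition state, 23% on average (under 40% early, over 60% late), the transition state is early; the per cent of the stretch says where it lies on the way, which is another measure. The path runs in one stage.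

Past the transition state, the same four atoms are the ones to read: C8 with C7, and N9 with C3. The point at 77% of the stretch of the path in which the bonds change has an electronic energy at B3LYP-D3(BJ)/def2-SVP in the gas phase of 19.3 kcal/mol below the complex of the two partners, with 1.69 Å for C8-C7 (bond order 0.88), 2.00 Å for N9-C3 (0.70). The point at 77% of that stretch is not the path's end: its energy stands 35.3 kcal/mol above the minimum at the product end of the path. The step has a reaction energy that comes to -54.6 kcal/mol in electronic energy between the minima at the two ends of the path at B3LYP-D3(BJ)/def2-SVP in the gas phase.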